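A: Four bonds have to change in `C1CCC([C@H:2]2[N:4]=[CH:3][CH2:1]2)C1>>C1CCC(/[CH:2]=[N:4]\[CH:3]=[CH2:1])C1`: C1-C2 breaks, C1-C3 rises to a double bond, N4-C2 rises to a double bond, and C3-N4 drops to a single bond.

B: Start with what is drawn on the left. What does the reactant hold?

A: A four-membered ring of three carbons and one nitrogen, with one double bond in the ring and a cyclopentyl group on one ring carbon. The carbon with that group is C2, a stereocentre bonded to N4 and to C1. C3 carries the double bond to N4, and C1 is the methylene carbon that links C3 to C2.

B: Do all the bonds on your list lie in that ring?

A: Yes, all of them. The cyclopentyl group carries none of the changing bonds.

B: And on the right?

A: An open chain that runs C2, N4, C3, C1, with double bonds at N4-C2 and C1-C3 and C3-N4 as the single bond between them. C1 is a terminal methylene, and C2 holds the cyclopentyl group on both sides of the arrow.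

B: Count the double bonds and the hydrogens for me.

A: One double bond on the left and two on the right. The hydrogens stay where they are: two on C1, one on C3 and one on C2, on both sides.

B: How is the step classed?

A: The step drawn here, read from left to right, is a four-electron ring opening of a 1-azetine.

B: Then here is what is open. How many stages does the path have? Where on it does the transition state lie? How high is that point above the ring? Where does C1-C2 stand as the energy passes its top, and where does the energy of the open chain lie against the ring?

A: Take the shape of the profile. The path has a single stage.

B: And the saddle point? How far along does it come?

A: On terms for the bonds, by bond order is meant the Wiberg bond order in the IAO basis, by charge the IAO charge. On the path itself, the transition state comes at 45% of the stretch of the path in which the bonds change.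

B: How does that place the saddle point between the two ends?

A: Judged by how far the bond changes have come, the transition state is central.

B: How high is it, then?

A: For the heights, energies are given in electronic energy at B3LYP-D3(BJ)/def2-SVP in the gas phase, unless something else is named, and a barrier is counted from the minimum at the reactant end of the path. The calculation gives a barrier in electronic energy above the minimum at the reactant end of the path at B3LYP-D3(BJ)/def2-SVP in the gas phase that comes to 36.6 kcal/mol, and beside it stands a barrier in electronic energy above the minimum at the reactant end of the path at ωB97M-V/def2-TZVP//B3LYP-D3(BJ)/def2-SVP in the gas phase that comes to 39.7 kcal/mol.

B: Now look at the bond that breaks. Where do C1 and C2 stand in the middle of the stretch?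

A: At 50% of the stretch of the path in which the bonds change the electronic energy at B3LYP-D3(BJ)/def2-SVP in the gas phase is 36.2 kcal/mol above the minimum at the reactant end of the path, with C1-C2 at 2.20 Å (bond order 0.48).

B: Next, the same pair of carbons toward the far side of the stretch. Where are they there, and what is left of the bond between them?

A: At 95% of that stretch the energy is 13.9 kcal/mol, with C1-C2 at 2.56 Å (bond order 0.11). The point at 95% of that stretch is not the path's end: its energy stands 20.6 kcal/mol above the minimum at the product end of the path. The step has a reaction energy in electronic energy between the minima at the two ends of the path at B3LYP-D3(BJ)/def2-SVP in the gas phase that comes to -6.7 kcal/mol.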